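Two bonds have to be made in `O=[C:2]=[CH:9]F.CC(C)OC[CH:4]=[O:6]>>CC(C)OC[C@@H:4]1[C@H:9](F)[C:2](=O)[O:6]1`: C9-C4 and C2-O6. Nothing breaks outright. C9-C2 drops to a single bond, and C4-O6 drops to a single bond. No atom leaves and none is added, so every atom of the two starting molecules stands in the product.

The left-hand molecule is a fluoroketene: C2 carries two double bonds, one to its unlabelled oxygen and one to C9, and C9 carries fluorine and a hydrogen. The right-hand molecule is an aldehyde: C4 is double-bonded to O6, carries a hydrogen, and is joined through a methylene group to the oxygen of an isopropyl ether.

Now follow each atom across the arrow. C2 keeps its double bond to the unlabelled oxygen, which stays outside the ring, and takes O6 as a new neighbour. O6 has two neighbours in the product, C4 and C2, and is the ring oxygen of an ester. C9 ends with four single-bonded neighbours: hydrogen, fluorine, C2 and C4. C4 also ends with four: hydrogen, the ether side chain, O6 and C9. Both carbons are stereocentres in the product, each drawn with a defined configuration.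

The product is a four-membered lactone: C4 is bonded to C9, C9 to C2, C2 to O6, and O6 back to C4. Fluorine stands on C9 and the ether side chain on C4. The ether oxygen and the isopropyl group stand outside the ring, and none of their bonds changes. The structures leave one question open: how high the barrier of this step stands.

No structure was relaxed in a solvent: each number there rests on single points at the gas-phase geometries and is set against the gas phase; energies are electronic, at B3LYP-D3(BJ)/def2-SVP, the barrier counted from the complex of the two partners; 0.5 kcal/mol or less counts as about the same. The calculation assigns the step a barrier of 14.2 kcal/mol in the gas phase. For acetonitrile, the conductor-like model lowers the barrier by 0.4 kcal/mol; SMD lowers it by 0.9 kcal/mol: the first counts as about the same as in the gas phase. For toluene, the conductor-like model lowers the barrier by 0.2 kcal/mol; SMD lowers it by 0.5 kcal/mol: both count as about the same as in the gas phase. Acetonitrile and toluene leave the barrier about where the other does, 0.2 kcal/mol apart, both in the conductor-like model. By charge is meant the IAO charge. The labelled atoms are, as drawn, C2 and C9 of the fluoroketene and C4 and O6 of the aldehyde; C9-C4 and C2-O6 form between them, while C9-C2 and C4-O6 each drop to a single bond. The labelled atoms bear about as much charge, whatever its sign, at the transition state as at the reactant end of the path. Take 100 steps computed alike whose labelled atoms bear about as much charge, signs aside, at the transition state: acetonitrile in the conductor-like model lowers the barrier in 51 of them, leaves it about the same in 33 and raises it in 16; this step is among the 33 with about the same barrier; in SMD acetonitrile lowers this step's barrier.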